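The question is which bonds change, and between which atoms, when the beta-lactone `N#CC[C@H]1CC(=O)O1` gives up carbon dioxide, and how the barrier of that step is corrected. In `N#CC[C@H:8]1[CH2:9][C:6](=O)[O:1]1>>N#CC[CH:8]=[CH2:9].O=[C:6]=[O:1]`, C8 carries one hydrogen and a cyanomethyl group, C9 is a ring methylene with two hydrogens, C6 is a carbonyl carbon with its exocyclic oxygen, and O1 is the ring oxygen. The step drawn here, read from left to right, is a loss of carbon dioxide from a beta-lactone ([2+2] cycloreversion to an alkene).

The reactant `N#CC[C@H:8]1[CH2:9][C:6](=O)[O:1]1` has one ring, and that ring has four members. O1 is bonded to C6 and C8, and C9 is bonded to C6 and C8. O1 and C6 make up the ester link within the ring, and the carbonyl oxygen on C6 stands outside it. The cyano group also lies outside the ring, joined to C8 through one methylene. C8 is the one stereocentre of the molecule as drawn.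

Two bonds break, C9-C6 and C8-O1, and these two share no atom. The other two ring bonds stay and gain order. C9-C8 rises to a double bond, which gives the alkene `[CH2:9]=[CH:8]CC#N`: C8 now bears a hydrogen, the cyanomethyl group and no oxygen, and is a stereocentre no more, while C9 is a terminal methylene. O1-C6 rises to a double bond, which gives `O=[C:6]=[O:1]`, where C6 bears two oxygens and no carbon. The cyano group and the methylene that carries it are drawn the same on both sides.

Counted from the reactant at its lowest located minimum; in this class one molecule passes through the saddle point; all at B3LYP-D3(BJ)/def2-SVP in the gas phase, the geometries and harmonic frequencies too. The energy that vibrations keep at absolute zero, the zero-point energy, differs between starting point and saddle point: that difference is added. A correction of -2.7 kcal/mol leads from 40.7 kcal/mol in electronic energy to 38.0 kcal/mol with zero-point energy. Four in five of 170 counted reactions of the class show a correction from -2.8 kcal/mol to -2.0 kcal/mol, median -2.4 kcal/mol. A margin of 0.4 kcal/mol around the electronic barrier less 2.4 kcal/mol took in at least four in five of these reactions: keep it for a further reaction. Here: 40.7 kcal/mol less 2.4 kcal/mol leaves 38.3 kcal/mol, against 38.0 kcal/mol computed: 0.3 kcal/mol apart, inside the margin.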